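Look at `[H]/N=[C:2](\[C:7](C)=[C:6]=[CH:8]C)[CH3:4]` with me and take stock of what sits where. C2 is an imine carbon: it is doubly bonded to a nitrogen that bears one hydrogen, and it carries the methyl group C4, one of whose hydrogens is H4. The remaining substituent on C2 is C7, which bears a methyl group and opens an allene running through C6 to C8. C8 holds one hydrogen and a methyl group of its own. What has to happen to reach `[CH2:4]=[C:2]=N` and `C[C:7]#[C:6][CH2:8]C`? C8-H4 forms, C4-H4 breaks and C2-C7 breaks. In the drawn structures C4-C2 rises to a double bond, C7-C6 rises to a triple bond, and C8-C6 drops to a single bond. The six reacting atoms H4, C4, C2, C7, C6 and C8 make up the ring of the transition state.

What would you say with only the drawing in hand? The forecaster reasoned that the cyclic reorganisation itself should set the barrier. It thought the methyl group a poor source of hydrogen, and it reasoned that no heteroatom would polarise the transfer. To the forecaster, C2-C7 was an ordinary carbon-carbon single bond, and the turning of the allene into an alkyne should give some relief. The forecaster expected the light hydrogen to move between two carbons already close in the ring, so that C8-H4 would change before C2-C7. It pictured all ring bonds as partly developed at a central transition state, and it expected one continuous stage.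

Now walk along the path. Two conventions come before anything else. On the energies, what follows is electronic energy at B3LYP-D3(BJ)/def2-SVP in the gas phase wherever nothing else is named, with each barrier counted from the minimum at the reactant end of the path. On the bonds, bond orders are Wiberg bond orders in the IAO basis.

Where do the atoms stand near the reactant end of the stretch? Keep your eye on the gap between H4 and C8 and on the link between the imine carbon and the allene: 3% into the stretch of the path in which the bonds change, the electronic energy at B3LYP-D3(BJ)/def2-SVP in the gas phase stands at 23.1 kcal/mol above the minimum at the reactant end of the path; C8-H4 is 2.02 Å long (bond order 0.02), C4-H4 is 1.09 Å long (0.94), C2-C7 is 1.72 Å long (0.88).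

How high is the top? The path passes over a barrier of 71.3 kcal/mol in electronic energy above the minimum at the reactant end of the path at B3LYP-D3(BJ)/def2-SVP in the gas phase. On the same geometries, the second method yields a barrier of 77.3 kcal/mol in electronic energy above the minimum at the reactant end of the path at ωB97M-V/def2-TZVP//B3LYP-D3(BJ)/def2-SVP in the gas phase. Set against the path's own value, the blind forecast of 44.0 kcal/mol for the barrier in electronic energy above the minimum at the reactant end of the path at B3LYP-D3(BJ)/def2-SVP in the gas phase came out 27.3 kcal/mol too low.

And where along the stretch is that top? In the calculation, the transition state comes at 60% of the stretch of the path in which the bonds change. On its position, the blind forecast that the transition state would be central holds: judged by how far the bond changes have come, the transition state is central.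

Which bond goes when? Three markers speak to that question. For the carbon-carbon bond, C2-C7 is half changed at 45% of the stretch of the path in which the bonds change. For the two bonds to hydrogen, C4-H4 is half changed at 59% of that stretch, and C8-H4 is half changed at 60% of that stretch. As for the sequence, the blind forecast that C8-H4 would change before C2-C7 along the path has the numbers leaning against it: they put C2-C7 ahead, though not by enough on every measure for a firm call.

Is there any stop on the way? The forecast that the path would run in one stage holds: the path runs in one stage.

Finally, go to the product end and look at the same three bonds again, with the two fragments now apart: 98% into the stretch of the path in which the bonds change, the electronic energy at B3LYP-D3(BJ)/def2-SVP in the gas phase stands at 53.0 kcal/mol above the minimum at the reactant end of the path; C8-H4 is 1.10 Å long (bond order 0.86), C4-H4 is 1.94 Å long (0.06), C2-C7 is 2.67 Å long (0.03).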